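In `C=[C:10]=[C:11]=[C:2](N)[C:13](=O)[OH:3]>>O=[C:13]=[O:3].C=[CH:10][C:11]#[C:2]N`, C10-H3 forms while O3-H3 and C13-C2 break; this is the first reaction. In `C[C:8]1(C)[C:9](=O)[CH2:6][C@@H:5]1N>>C[C:8](C)=[CH:5]N.O=[C:9]=[CH2:6]`, C8-C9 and C5-C6 break and no new bond forms; this is the second reaction. Three bonds thus form or break in the first reaction and two in the second, and each drawing also shows bonds whose order changes.

The starting molecule of the first reaction is an open chain of four carbons joined by three consecutive double bonds. A methylene end stands at one terminus, then come C10 and C11, which carry no hydrogen, and C2 stands at the other terminus. C2 bears two groups, an amino group and a carboxylic acid group. The acid group consists of the carbon C13, a carbonyl oxygen and the hydroxyl oxygen O3, and O3 carries H3. H3 is the one hydrogen of the molecule on oxygen; the others sit on the methylene end and on the amino nitrogen. Across the arrow H3 leaves O3 and ends on C10, an inner carbon of the chain. C13 parts from C2, and the acid group leaves as carbon dioxide. C13-O3 rises to a double bond, which gives that molecule its second carbon-oxygen double bond. In the chain, C2-C11 rises to a triple bond and C11-C10 drops to a single bond. The other product is an open chain of the same four carbons: the methylene end doubly bonded to C10, C10 bearing the former H3 and joined by a single bond to C11, and a triple bond from C11 to C2, with the amino group still on C2. Of the three double bonds of the chain, one remains, the one at the methylene end. New at the end are a carbon-carbon triple bond with nitrogen on one of its carbons, a carbon-hydrogen bond at C10, and a free molecule of carbon dioxide. At the transition state the reacting atoms form a ring of six atoms, which run H3, O3, C13, C2, C11, C10 and back to H3.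

The starting molecule of the second reaction is a cyclobutanone, a ring of four carbons. Round the ring stand C8, C9, C6 and C5, and C5 is bonded back to C8. C9 is the carbonyl carbon of the ketone. C8, next to it, bears two methyl groups and carries no hydrogen. C6, on the other side of C9, is a methylene group. C5 bears one hydrogen and an amino group, and it is the one stereocentre of the molecule. Across the arrow the ring comes apart at C8-C9 and C5-C6, two ring bonds that share no atom. The two ring bonds that remain change too: C8-C5 rises to a double bond, and C6-C9 rises to a double bond. One fragment has the two methyl groups on C8 and the amino group on C5: an enamine. The other fragment is ketene, with C9 doubly bonded to its oxygen and to C6. C5 is no longer a stereocentre in the product, where it carries a double bond, one hydrogen and the amino group. Every hydrogen of the ketone stays on its atom: those of the methyl groups, the two on C6, the one on C5 and the two on nitrogen. At the transition state the reacting atoms form a ring of four atoms, C8, C9, C6 and C5.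

Read side by side, the two drawings share several features. Each starting molecule carries one amino group and one carbonyl group. Each gives off a molecule built round a carbon with two double bonds, and in each that carbon is a carbonyl carbon at the start. In each product that bears nitrogen, the carbon holding the amino group ends in a multiple bond. The drawings also part in several ways. The acid is an open chain and the ketone is a ring. The acid loses one carbon-carbon bond and one oxygen-hydrogen bond, and the ketone loses two carbon-carbon bonds. Three carbon-carbon double bonds stand in the acid, while every carbon-carbon bond of the ketone is single. The ketone has two methyl groups and a stereocentre, and the acid has neither.

Reading the ends of the changing bonds off the two drawings, one or more of the bonds that form or break in the first reaction end at a hydrogen atom, in the second reaction none does; both start from one molecule and end as more than one; the two are paired because their electronic barriers lie within 5.0 kcal/mol, their heavy atoms within three, they share no molecule and are not of one class.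

Each barrier is counted from the minimum at the reactant end of the path; all stand at ωB97M-V/def2-TZVP on geometries from B3LYP-D3(BJ)/def2-SVP in the gas phase. A frequency calculation at B3LYP-D3(BJ)/def2-SVP gives the zero-point and thermal terms; the temperature is 298.15 K. From electronic energy to free energy, the first reaction's barrier in kcal/mol reads 39.6 (electronic energy), 36.1 (zero-point energy added), 35.8 (enthalpy), 36.8 (free energy, harmonic, 1 atm), 36.5 (free energy, low modes after Grimme, 1 M). For the second reaction, in kcal/mol: 38.7 in electronic energy, 37.0 with zero-point energy, 37.0 as an enthalpy, 36.9 as a free energy (harmonic, 1 atm), 37.0 as a free energy (low modes after Grimme, 1 M). Moving the standard state from 1 atm to 1 M leaves both free-energy barriers as they are: in each reaction one species goes in and one saddle point comes out. The low modes' treatment after Grimme moves the first reaction's barrier by -0.3 and the second's by +0.1 kcal/mol in the last step, apart from the standard state.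

In electronic energy and in free energy (low modes after Grimme, 1 M) alike the two barriers lie within 1.0 kcal/mol of each other. Step by step, the first reaction's barrier less the second's changes by -1.8 with zero-point energy, by -0.3 on the way to enthalpy, by +1.1 on the way to free energy and by -0.4 kcal/mol in the last step: together -1.4 kcal/mol, from +0.9 kcal/mol in electronic energy to -0.5 kcal/mol in free energy (low modes after Grimme, 1 M); a plus raises the first reaction's barrier against the second's. Of the four steps zero-point energy moves the gap most; in 81 of every 100 pairs of this kind (a hydrogen at the changing bonds in one reaction alone; both from one molecule to more than one) drawn as this one is, computed alike, in which one step leads at all, the same step leads; what zero-point energy gives, the step to free energy takes back in part. With zero-point energy the first reaction's barrier changes by -3.5 and the second reaction's by -1.7 kcal/mol: the lower step, by 1.8 kcal/mol, is the first reaction's.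

O3-H3 is the hydroxyl bond of the acid group, on the oxygen joined to C13. The first reaction has five modes above 2,500 cm-1 in the reactant and four at the saddle point; the second has eleven and eleven; in both the first count equals the number of bonds to hydrogen atoms; O3-H3, the one bond to hydrogen that breaks in the first reaction, stands beside one such mode that is missing at its saddle point; the second reaction has no bond to hydrogen that breaks and keeps every such mode. Taking the acid and the ring ketone in turn, the modes above 2,500 cm-1 move the first reaction's barrier by -5.3 and the second's by +0.9 kcal/mol: the first reaction's part is the lower by 6.2 kcal/mol; all other modes together move the first's by +1.8 and the second's by -2.6 kcal/mol. Of the acid and the ring ketone, the acid is the one that passes a hydrogen from oxygen to carbon, and in this pair, as in 82 of 100 of its kind, the lower zero-point step is that of the reaction with a hydrogen among the atoms whose bonds form or break; here every pair of the kind is counted, whichever step leads, and only the two zero-point steps are compared. The modes above 2,500 cm-1 are the stretches of the bonds to hydrogen; in the first reaction the hydrogen whose bond breaks has no such stretch at the saddle point, and that stretch's zero-point energy comes off the barrier; all other modes together take back 4.4 kcal/mol of the 6.2 kcal/mol that the modes above 2,500 cm-1 put between the two zero-point steps.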